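`C1CO[B:4]([CH2:3][C:7](C2CC2)=[O:8])OC1`

The reactant is a ketone whose carbonyl carbon, C7, bears a cyclopropyl ring and a methylene carbon, C3, and C3 is bonded in turn to a boron atom, B4: `C1CO[B:4]([CH2:3][C:7](C2CC2)=[O:8])OC1>>C1CO[B:4]([O:8][C:7](C2CC2)=[CH2:3])OC1`. The step drawn here, read from left to right, is a 1,3-shift of boron from carbon to oxygen in an alpha-boryl ketone. Boron belongs to a six-membered ring in which two oxygen atoms flank it and a chain of three methylene carbons joins those oxygens. In the reactant, B4 bears these two ring oxygens and C3. C3 bears two hydrogens besides its bonds to B4 and C7, and the carbonyl oxygen O8 is double-bonded to C7. B4 and O8 are linked through C3 and C7. In this step, the B4-O8 bond forms and the B4-C3 bond breaks. C3-C7 rises to a double bond, and C7-O8 drops to a single bond. In the product, B4 bears three oxygen atoms, C3 is a terminal methylene carbon, and O8 bridges C7 and B4. Measured from the reactant at its lowest located minimum, the two barriers share one level, B3LYP-D3(BJ)/def2-SVP in the gas phase, which also gave geometries and harmonic frequencies; in this class one molecule passes through the saddle point. A barrier with zero-point energy is the electronic barrier plus the change in the energy that vibrations retain at absolute zero. This step's barrier is 29.0 kcal/mol in electronic energy and 27.3 kcal/mol with zero-point energy: a correction of -1.7 kcal/mol. Four in five corrections among 88 counted steps of this class fall between -2.0 kcal/mol and -0.1 kcal/mol; the median is -1.4 kcal/mol; the step told here lies inside that range. With only the electronic barrier of a further step in hand: take off 1.4 kcal/mol, keep 1.3 kcal/mol as margin; at least four of five counted steps lay inside. On this step the rule predicts 27.6 kcal/mol, the calculation finds 27.3 kcal/mol, 0.3 kcal/mol away, inside the margin.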